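Notes to self, starting from the groups on the reacting atoms in the reaction as drawn: `CC(=O)/[CH:4]=[N+:5](\C)[CH2-:8].C1CC1[CH:9]=[CH2:7]>>CC(=O)[C@H:4]1[N:5](C)[CH2:8][C@@H:9](C2CC2)[CH2:7]1`. On the left, C4 carries the acetyl group and one hydrogen, N5 carries a methyl group and the formal plus charge, and C8 is a bare methylene end with the formal minus charge. In the alkene, C9 bears the cyclopropyl ring and C7 is a bare methylene end. The step drawn here, read from left to right, is a 1,3-dipolar cycloaddition of an azomethine ylide to an alkene. Two bonds form, C4-C7 and C8-C9, and C4-N5 and C7-C9 each drop to a single bond. The product `CC(=O)[C@@H:4]1[CH2:7][C@H:9](C2CC2)[CH2:8][N:5]1C` has a five-membered ring holding C4, N5, C8, C9 and C7, with the acetyl group on C4 and the cyclopropyl ring on C9.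

The saddle point is endo, with the acetyl carbonyl group s-cis to the reacting C4-N5 double bond. It was optimised, along with the minima on both sides, at B3LYP-D3(BJ)/def2-SVP in the gas phase, and every other level here is a single point on those geometries. How high is the barrier, and how far does the number differ from one level to another? What follows is electronic energy at B3LYP-D3(BJ)/def2-SVP in the gas phase, with each barrier counted from the separated molecules, wherever nothing else is named. The optimised saddle point carries a barrier of 2.2 kcal/mol above the separated molecules, in electronic energy at B3LYP-D3(BJ)/def2-SVP in the gas phase. Between the two ends of the step, the calculation has a reaction energy of -52.2 kcal/mol between the separate, relaxed molecules of the two sides, in electronic energy at B3LYP-D3(BJ)/def2-SVP in the gas phase.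

Another basis set comes first. Set against B3LYP-D3(BJ)/def2-SVP, B3LYP-D3(BJ)/6-31G(d)//B3LYP-D3(BJ)/def2-SVP moves the barrier, counted from the separated molecules, by 0.5 kcal/mol: the two values count as about the same; both barriers are in electronic energy in the gas phase. On those geometries it gives a barrier of 1.7 kcal/mol above the separated molecules, in electronic energy at B3LYP-D3(BJ)/6-31G(d)//B3LYP-D3(BJ)/def2-SVP in the gas phase. Taking the complex as the zero, the calculation has a barrier of 7.8 kcal/mol above the complex of the two partners, in electronic energy at B3LYP-D3(BJ)/6-31G(d)//B3LYP-D3(BJ)/def2-SVP in the gas phase. The depth of the complex is no sharp number here: in a double-zeta basis close partners borrow each other's basis functions, and that lowers both the complex and the transition state by a few kcal/mol against the separated molecules. Its counterpart for the two ends of the step is a reaction energy of -54.3 kcal/mol between the separate, relaxed molecules of the two sides, in electronic energy at B3LYP-D3(BJ)/6-31G(d)//B3LYP-D3(BJ)/def2-SVP in the gas phase.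

Now the next basis set along, which brings a barrier of 5.7 kcal/mol above the separated molecules, in electronic energy at B3LYP-D3(BJ)/def2-TZVP//B3LYP-D3(BJ)/def2-SVP in the gas phase. Set against B3LYP-D3(BJ)/def2-SVP, B3LYP-D3(BJ)/def2-TZVP//B3LYP-D3(BJ)/def2-SVP raises the barrier, counted from the separated molecules, by 3.5 kcal/mol; both barriers are in electronic energy in the gas phase. For the two ends there is a reaction energy of -45.5 kcal/mol between the separate, relaxed molecules of the two sides, in electronic energy at B3LYP-D3(BJ)/def2-TZVP//B3LYP-D3(BJ)/def2-SVP in the gas phase.

Three further levels remain. The first of them assigns the saddle point a barrier of 4.4 kcal/mol above the separated molecules, in electronic energy at M06-2X/6-311+G(d,p)//B3LYP-D3(BJ)/def2-SVP in the gas phase. Set against B3LYP-D3(BJ)/def2-SVP, M06-2X/6-311+G(d,p)//B3LYP-D3(BJ)/def2-SVP raises the barrier, counted from the separated molecules, by 2.2 kcal/mol; both barriers are in electronic energy in the gas phase. Beside it stands a reaction energy of -57.7 kcal/mol between the separate, relaxed molecules of the two sides, in electronic energy at M06-2X/6-311+G(d,p)//B3LYP-D3(BJ)/def2-SVP in the gas phase.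

The second has the same basis set and gives a barrier of 5.0 kcal/mol above the separated molecules, in electronic energy at ωB97X-D/6-311+G(d,p)//B3LYP-D3(BJ)/def2-SVP in the gas phase. Set against B3LYP-D3(BJ)/def2-SVP, ωB97X-D/6-311+G(d,p)//B3LYP-D3(BJ)/def2-SVP raises the barrier, counted from the separated molecules, by 2.8 kcal/mol; both barriers are in electronic energy in the gas phase. For the ends of the step, on those geometries, there is a reaction energy of -60.6 kcal/mol between the separate, relaxed molecules of the two sides, in electronic energy at ωB97X-D/6-311+G(d,p)//B3LYP-D3(BJ)/def2-SVP in the gas phase.

The third one yields a barrier of 5.5 kcal/mol above the separated molecules, in electronic energy at ωB97M-V/def2-TZVP//B3LYP-D3(BJ)/def2-SVP in the gas phase. Its figure for the two ends is a reaction energy of -60.0 kcal/mol between the separate, relaxed molecules of the two sides, in electronic energy at ωB97M-V/def2-TZVP//B3LYP-D3(BJ)/def2-SVP in the gas phase. Set against B3LYP-D3(BJ)/def2-SVP, ωB97M-V/def2-TZVP//B3LYP-D3(BJ)/def2-SVP raises the barrier, counted from the separated molecules, by 3.3 kcal/mol; both barriers are in electronic energy in the gas phase.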